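`C[C@H:8]1[CH:3]=[C:6](C=O)[CH2:5][C:7]1=[O:9]`

A methyl group sits on C8 and a formyl group on C6 in the step `C[C@H:8]1[CH:3]=[C:6](C=O)[CH2:5][C:7]1=[O:9]>>C/[CH:8]=[CH:3]\[C:6](C=O)=[CH2:5].[C-:7]#[O+:9]`. Of the other reacting atoms, C3 carries one hydrogen, C5 carries two hydrogens, and C7 carries the oxygen O9. As drawn, from left to right, this step is a cheletropic loss of carbon monoxide from a cyclic ketone to a diene.

The ketone `C[C@H:8]1[CH:3]=[C:6](C=O)[CH2:5][C:7]1=[O:9]` is a five-membered carbon ring. Going round the ring from the carbonyl carbon C7, the atoms run C8, C3, C6, C5 and back to C7. All five ring atoms carry labels. C7 is flanked by C8 and C5, so the carbonyl carbon has a substituted neighbour on one side, the methyl-bearing stereocentre C8, and an unsubstituted neighbour on the other, the methylene carbon C5. The ring double bond lies between C3 and C6, with C3 attached to C8 and C6 attached to C5. The formyl group hangs on C6, which makes that alkene carbon the only ring carbon with a second carbonyl group on it. Neither the formyl group nor the methyl group has a bond on the list of those that change.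

Two bonds break in this step, C8-C7 and C5-C7, and both of them join a ring carbon to the carbonyl carbon. C7 leaves the ring with O9 as carbon monoxide, `[C-:7]#[O+:9]`. No new bond forms. The four remaining ring carbons stay joined as an open chain, C8, C3, C6, C5, and this chain is the diene `[CH2:5]=[C:6](C=O)/[CH:3]=[CH:8]\C`. Along the chain, C8-C3 rises to a double bond, C6-C5 rises to a double bond, and C3-C6 drops to a single bond. C7-O9 is drawn as a double bond in the ketone and as a triple bond in carbon monoxide. The methyl group stays on C8, which is a stereocentre in the ketone and a terminal alkene carbon of the diene. The formyl group stays on C6, an inner carbon of the diene, and C5 is the methylene end beside it. The question for this path is how far C8-C7 and C5-C7 have come at the saddle point.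

How far a bond has come means the share that it has made of its change in Wiberg bond order between the path's two ends; energies are electronic, at B3LYP-D3(BJ)/def2-SVP, in the gas phase, counted from the minimum at the reactant end of the path. The barrier comes to 52.5 kcal/mol, the reaction energy to +25.9 kcal/mol. The saddle point in numbers: C8-C7 2.18 Å (bond order 0.35) and C5-C7 2.11 Å (bond order 0.42). There the two breaking bonds have come 60% of their way on the mean; in its class, 333 steps computed alike, the median is 58% and eight of ten lie between 56% and 60%: this step lies at the upper edge of that span, within a point of its end. Halved at the median of their reaction energies, +28.4 kcal/mol, these steps show a median of 57% at the saddle points of the less uphill half and of 58% in the other half: within a point of each other: in this class the two halves do not part; this step is of the less uphill half. Three classes computed alike, in the order of their median reaction energies, each with that median and with the median of how far the bonds have come at its saddle points: a loss of carbon dioxide from a dioxazolone to an isocyanate (the Lossen type), 65 steps: -46.0 kcal/mol, 45%; a 1,3-dipolar cycloaddition of an azide to an alkene, 434 steps: -21.0 kcal/mol, 35%; this step's class, 333 steps: +28.4 kcal/mol, 58%. Within 2 points of the median of this step's class: there lie eight of ten or more of its steps, and so much a next step of the class has to allow for.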